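At the reactant end of the path stands `[SiH3]C/C=C\c1ccccc1Cl`, and the step as drawn is `Clc1ccccc1/[CH:8]=[CH:5]\[CH2:7][SiH3:3]>>Clc1ccccc1[C@H:8]([SiH3:3])[CH:5]=[CH2:7]`. The step drawn here, read from left to right, is a 1,3-silyl shift of an allylsilane.

Reading the labels, Si3 is a silicon with three hydrogens, bonded to the methylene carbon C7. C7 is bonded to C5, and C5 is double-bonded to C8, which carries one hydrogen and the benzene ring with its chlorine. The three carbons C7, C5 and C8 form the chain that links the old and the new place of the silyl group. In the product `[CH2:7]=[CH:5][C@@H:8]([SiH3:3])c1ccccc1Cl`, Si3 stands on C8, and the double bond joins C5 to C7, which is now a terminal methylene end. C8 there holds four different groups: hydrogen, silyl, vinyl and the ring, and the drawing gives it one definite configuration. Reactant and product are isomers, with no atom gained or lost. The drawing asks for these changes. Si3-C8 forms and Si3-C7 breaks. C7-C5 rises to a double bond, and C5-C8 drops to a single bond.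

What follows is electronic energy at B3LYP-D3(BJ)/def2-SVP in the gas phase, with each barrier counted from the minimum at the reactant end of the path, wherever nothing else is named. The bond orders are of Wiberg's kind, in the IAO basis. The atoms to watch are Si3, C7 and C8. Where do Si3-C7 and Si3-C8 stand at the opening of the stretch in which the bonds change? 2% of the way along the stretch of the path in which the bonds change, the electronic energy at B3LYP-D3(BJ)/def2-SVP in the gas phase lies 17.4 kcal/mol above the minimum at the reactant end of the path; Si3-C8 measures 2.81 Å (bond order 0.04), Si3-C7 measures 1.95 Å (0.81).

Where along that stretch does the transition state lie? The transition state lies at 45% of the stretch of the path in which the bonds change. How high is it? The climb comes out as a 47.2 kcal/mol barrier at B3LYP-D3(BJ)/def2-SVP in the gas phase, in electronic energy, above the minimum at the reactant end of the path. Beside it stands a 47.7 kcal/mol barrier at ωB97M-V/def2-TZVP//B3LYP-D3(BJ)/def2-SVP in the gas phase, in electronic energy, above the minimum at the reactant end of the path.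

Which of the two silicon-carbon bonds has come further at the transition state? Si3-C7 is further along than Si3-C8 at the transition state. How far have Si3-C7 and Si3-C8 changed there on average? At the transition state the two forming and breaking bonds stand, on average, at 49% of their change in bond order; under 40% counts as early and over 60% as late, so it is central; the per cent of the stretch measures something else, the place on the way.

Do Si3-C7 and Si3-C8 change together or one after the other? Along the path Si3-C7 changes before Si3-C8. At what point of the stretch has each bond made half of its change? Si3-C7 has made half of its change by 31% of the stretch of the path in which the bonds change, and Si3-C8 has made half of its change by 60% of that stretch. Along the path the bonds change in one stage.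

Back to Si3, C7 and C8. 100% of the way along the stretch of the path in which the bonds change, the electronic energy at B3LYP-D3(BJ)/def2-SVP in the gas phase lies 14.4 kcal/mol above the minimum at the reactant end of the path; Si3-C8 measures 1.96 Å (bond order 0.82), Si3-C7 measures 2.94 Å (0.03).

From the point at 100% of that stretch the energy has 10.9 kcal/mol yet to fall to the minimum at the product end of the path. The step has a 3.5 kcal/mol reaction energy at B3LYP-D3(BJ)/def2-SVP in the gas phase, in electronic energy, between the minima at the two ends of the path.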